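`COC(OC)[C:6](C)=[O+:7][BH3-:5]`

Let us start with what we can read off the drawing. C6 carries a methyl group and a neighbouring carbon with two methoxy groups, and it has a double bond to O7. O7 carries a formal positive charge and is bound to B5, which carries a formal negative charge and three hydrogens, H5 among them. Here is the whole step as we draw it: `COC(OC)[C:6](C)=[O+:7][BH3-:5]>>COC(OC)[C@@H:6](C)[O:7][BH2:5]`.

The step drawn here, read from left to right, is a hydride shift from boron to carbon in the Lewis adduct of a borane and a carbonyl compound.

Reading across the arrow, we see that the new bond H5-C6 forms and B5-H5 breaks. C6-O7 drops to a single bond, and on the right both formal charges are gone.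

How high should the climb be? One would expect binding to boron to polarize the carbonyl and make C6 electrophilic, so the hydride should need little extra help. The forecaster reasoned that the two oxygens on the neighbouring carbon would pull further electron density away from C6. It expected the methyl group to push a little the other way. The forecaster judged the boron-hydrogen bond to be weak and polarized toward hydrogen, and it expected the hydride to travel only a short distance.

And where should the step end? The forecaster reasoned that the step would trade a weak boron-hydrogen bond and the carbonyl pi bond for a strong carbon-hydrogen bond and a strong covalent boron-oxygen bond. It expected the removal of charge separation to add to that, and it thought the stability of the dative complex would temper the gain.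

Now we need numbers, and a convention for them. Unless something else is named, an energy here is an electronic energy at ωB97M-V/def2-TZVP on geometries from B3LYP-D3(BJ)/def2-SVP in the gas phase, and a barrier is counted from the reactant at its lowest located minimum. The calculation gives the step a barrier of 13.5 kcal/mol in electronic energy above the reactant at its lowest located minimum at ωB97M-V/def2-TZVP//B3LYP-D3(BJ)/def2-SVP in the gas phase. The blind forecast of 8.0 kcal/mol for the barrier in electronic energy above the reactant at its lowest located minimum at ωB97M-V/def2-TZVP//B3LYP-D3(BJ)/def2-SVP in the gas phase came out 5.5 kcal/mol too low.

The minimum at the reactant end of the path is a starting point of its own. On the board goes a barrier of 12.0 kcal/mol in electronic energy above the minimum at the reactant end of the path at ωB97M-V/def2-TZVP//B3LYP-D3(BJ)/def2-SVP in the gas phase.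

Next we keep the geometries and change the method. With the saddle point and the minima on both sides kept as optimised at B3LYP-D3(BJ)/def2-SVP, the barrier in electronic energy above the reactant at its lowest located minimum in the gas phase comes to 14.8 kcal/mol at B3LYP-D3(BJ)/def2-SVP, 14.4 kcal/mol at B3LYP-D3(BJ)/def2-TZVP, 14.2 kcal/mol at PBE0-D3(BJ)/def2-SVP, 14.7 kcal/mol at ωB97X-D/def2-SVP and 13.5 kcal/mol at ωB97M-V/def2-TZVP. We can take these one at a time against the method that made the geometries. To begin with, set against B3LYP-D3(BJ)/def2-SVP, B3LYP-D3(BJ)/def2-TZVP//B3LYP-D3(BJ)/def2-SVP moves the barrier, counted from the reactant at its lowest located minimum, by 0.4 kcal/mol, which counts as about the same, both in electronic energy in the gas phase. Next on the board, set against B3LYP-D3(BJ)/def2-SVP, PBE0-D3(BJ)/def2-SVP//B3LYP-D3(BJ)/def2-SVP moves the barrier, counted from the reactant at its lowest located minimum, by 0.6 kcal/mol, which counts as about the same, both in electronic energy in the gas phase. The third comparison is this one: set against B3LYP-D3(BJ)/def2-SVP, ωB97X-D/def2-SVP//B3LYP-D3(BJ)/def2-SVP moves the barrier, counted from the reactant at its lowest located minimum, by 0.1 kcal/mol, which counts as about the same, both in electronic energy in the gas phase.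

That leaves the far side of the step. The path closes on a reaction energy of -37.4 kcal/mol in electronic energy between the minima at the two ends of the path at ωB97M-V/def2-TZVP//B3LYP-D3(BJ)/def2-SVP in the gas phase. We also have a reaction energy of -36.6 kcal/mol in electronic energy between the minima at the two ends of the path at B3LYP-D3(BJ)/def2-SVP in the gas phase. We also note a reaction energy of -36.5 kcal/mol in electronic energy between the separate, relaxed molecules of the two sides at ωB97M-V/def2-TZVP//B3LYP-D3(BJ)/def2-SVP in the gas phase. The blind forecast of -32.0 kcal/mol for the reaction energy in electronic energy between the separate, relaxed molecules of the two sides at ωB97M-V/def2-TZVP//B3LYP-D3(BJ)/def2-SVP in the gas phase came out 4.5 kcal/mol too high.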